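`[H]/N=[CH:6]/[C:8](C)(C)[C:2](=[O:3])[NH:5]C`

Three bonds carry this fragmentation. N5-C6 forms, while C8-C6 breaks and N5-C2 breaks. The reactant `[H]/N=[CH:6]/[C:8](C)(C)[C:2](=[O:3])[NH:5]C` holds a quaternary carbon, C8, which bears two methyl groups, the imine carbon C6 and the amide carbonyl carbon C2. The amide nitrogen N5, with its own methyl group, is attached to C2. In effect N5 changes its partner from C2 to C6, and C6 gives up C8 in the same step. What remains of the carbon skeleton is the ketene `C[C:8](C)=[C:2]=[O:3]`, in which C8-C2 rises to a double bond; the other fragment is the amidine `[H]/N=[CH:6]/[NH:5]C`. At the saddle point, four of the five labelled atoms, namely N5, C6, C8 and C2, form a ring, and the carbonyl oxygen O3 lies outside it.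

The saddle point and the minima on both sides of it were optimised at B3LYP-D3(BJ)/def2-SVP, and every other level is a single point on those geometries. Two questions are open for this case. How high is the barrier for an exchange of partners within a ring of four atoms? By how much does that number differ among the levels applied to this one saddle point?

As to conventions, energies are given in electronic energy at B3LYP-D3(BJ)/def2-SVP in the gas phase, unless something else is named, and a barrier is counted from the minimum at the reactant end of the path. For the climb itself, the barrier in electronic energy above the minimum at the reactant end of the path in the gas phase, always with the saddle point and the minima on both sides as optimised at B3LYP-D3(BJ)/def2-SVP, comes to 71.9 kcal/mol at B3LYP-D3(BJ)/def2-SVP, 72.4 kcal/mol at B3LYP/def2-SVP and 69.6 kcal/mol at M06-2X/def2-TZVP.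

The reaction energies are a separate matter. The geometry's own level yields a 33.0 kcal/mol reaction energy in electronic energy between the minima at the two ends of the path at B3LYP-D3(BJ)/def2-SVP in the gas phase. The same level stripped of its dispersion term returns a 31.3 kcal/mol reaction energy in electronic energy between the minima at the two ends of the path at B3LYP/def2-SVP//B3LYP-D3(BJ)/def2-SVP in the gas phase. The third level provides a 31.5 kcal/mol reaction energy in electronic energy between the minima at the two ends of the path at M06-2X/def2-TZVP//B3LYP-D3(BJ)/def2-SVP in the gas phase.

There remain the shifts of the barrier against the geometry's own level. On the dispersion term, at B3LYP-D3(BJ)/def2-SVP, in electronic energy, the D3(BJ) dispersion term moves the barrier, counted from the minimum at the reactant end of the path, by 0.5 kcal/mol, which counts as about the same. For the third level, in electronic energy in the gas phase, the change from B3LYP-D3(BJ)/def2-SVP to M06-2X/def2-TZVP//B3LYP-D3(BJ)/def2-SVP lowers the barrier, counted from the minimum at the reactant end of the path, by 2.3 kcal/mol.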